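`C[N:2]=[N+:9]=[N-:1].c1coc([C:4]#[CH:5])n1>>C[n:2]1[n:9][n:1][c:4](-c2ncco2)[cH:5]1`

`C[N:2]=[N+:9]=[N-:1].FC(F)[C:4]#[CH:5]>>C[n:2]1[n:9][n:1][c:4](C(F)F)[cH:5]1`

Each of the two reactions drawn here, read from left to right, is a 1,3-dipolar cycloaddition of an azide to an alkyne.

The oxazol-2-yl member and the difluoromethyl member share one reactant, methyl azide, a chain of three nitrogen atoms with the methyl group on N2, the formal positive charge on the central N9 and the formal negative charge on the terminal N1. They also share the reacting part of the second reactant: a terminal alkyne, whose C4 and C5 are joined by a triple bond, with C5 bearing a hydrogen and C4 bearing a substituent. In both members two new bonds form, N2-C5 and N1-C4, and no bond breaks. These two bonds close a five-membered ring of N2, N9, N1, C4 and C5. The one group that is changed sits on C4, directly on an atom that receives a new bond. In the oxazol-2-yl member it is an oxazole ring, five-membered, joined to C4 through the carbon that lies between its oxygen and its nitrogen. In the difluoromethyl member it is a carbon bearing two fluorine atoms and one hydrogen. Each product is a triazole with the methyl group on N2, a hydrogen on C5 and the changed group on C4.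

A gap is called only where it is larger than 1.0 kcal/mol; the energies at both levels rest on the geometries optimised at B3LYP-D3(BJ)/def2-SVP; the barriers are given in electronic energy, in the gas phase; the two barriers have the same kind of zero: the separated molecules. The oxazol-2-yl member comes to a barrier of 20.8 kcal/mol at M06-2X/def2-TZVP, the difluoromethyl member to one of 19.1 kcal/mol: the two lie 1.7 kcal/mol apart, and the difluoromethyl member has the lower barrier. The barriers at ωB97M-V/def2-TZVP are 18.5 kcal/mol for the oxazol-2-yl member and 16.9 kcal/mol for the difluoromethyl member: the two lie 1.6 kcal/mol apart, and the difluoromethyl member has the lower barrier. The oxazol-2-yl member's barrier moves by -2.3 kcal/mol from M06-2X/def2-TZVP to ωB97M-V/def2-TZVP, the difluoromethyl member's by -2.2 kcal/mol; the gap between the two, counted as the difluoromethyl member's barrier less the oxazol-2-yl member's, changes from -1.7 kcal/mol to -1.6 kcal/mol, by 0.1 kcal/mol. Among 510 counted pairs that 385 reactions of the class form, a single barrier moves by a median of 2.6 kcal/mol, the gap of a pair by a median of 0.1 kcal/mol, signs left aside; eight of ten gaps stay within 0.3 kcal/mol; where the gap is called at M06-2X/def2-TZVP, in 275 pairs, the order holds at ωB97M-V/def2-TZVP in 258, turns in none and is too close to call in 17; the count takes in this pair too. Turning to a further pair of the class, the gap at M06-2X/def2-TZVP carries over to ωB97M-V/def2-TZVP as it is, within 0.3 kcal/mol in eight cases of ten; a single barrier is another matter: its median move, 2.6 kcal/mol, is at least twice the gap's, 0.1 kcal/mol; the 0.3 kcal/mol comes from the spread of the gaps' moves and says nothing of the error of either level. Here the gap moves by 0.1 kcal/mol, which is within the allowance of 0.3 kcal/mol; and the order stands: the lower barrier is the difluoromethyl member's at M06-2X/def2-TZVP and at ωB97M-V/def2-TZVP.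

How often such an estimate holds was counted on some computed cases of the class; for further cases it may hold less often.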